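A: Here is the step: `C([C@@H]1[C@H]([C@H](O)[C@@H](O)[C@@H](O1)n1cc(c(N)nc1=O)[C:9]#[CH:5])O)O.c1(ccc(cc1)F)C[N:1]=[N+:8]=[N-:7]>>[C@H]1([C@@H](CO)O[C@H]([C@@H]([C@H]1O)O)n1c(nc(N)c(c1)-[c:9]1[cH:5][n:1](Cc2ccc(F)cc2)[n:8][n:7]1)=O)O`. The forecaster thought that both new bonds would form in one step.

B: The drawing shows a cycloaddition of an azide to a terminal alkyne that gives the 1,4-triazole. What did the forecaster have to work from?

A: The forecaster was given the drawings, the changing bonds, the method and what was asked, and no number.

B: Then what did it weigh for the barrier?

A: The forecaster reasoned that the azide would have to bend at its central nitrogen. It expected the alkyne to bend away from linearity, and it thought this distortion would be the main cost of the barrier.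

B: Did it count either partner as activated?

A: The forecaster judged that neither partner was strongly activated. It thought the benzyl group on the azide was effectively a simple alkyl group. The remote fluorine should have little effect.

B: And the ring on the alkyne?

A: The forecaster thought of that ring as electron-poor and conjugated. It should lower the barrier slightly against a plain alkyl alkyne.

B: Did contact between the partners enter?

A: The forecaster assumed that the azide and the sugar-nucleobase unit would gain some stabilisation from contact in the gas phase. Part of that contact should remain at the transition state.

B: What about the two forming bonds?

A: The forecaster reasoned that N1 would carry the larger share of the azide's donor orbital. It expected N1 to attack the terminal carbon C5, and it expected that bond to run ahead.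

B: And at C9?

A: The forecaster argued that C9 would stabilise developing charge and radical-like character through its ring. The C9-N7 bond should therefore remain the longer one.

B: Now the calculation. What stands behind its numbers?

A: Behind the coordinates and energies stands a neural network potential named OrbMol v2. The potential imitates ωB97M-V/def2-TZVPD. A small network trained on similar steps at the potential's target DFT level corrected geometries and energies alike. Barriers are counted from the complex of both partners, in gas-phase electronic energy.

B: How high does the barrier lie?

A: The computed step has a 31.6 kcal/mol barrier. The blind guess of 22.0 kcal/mol for the barrier proved 9.6 kcal/mol too low. The barrier starts from a single conformer and arrangement of the partners, and a lower one may exist.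

B: And the energy of the whole step?

A: Across the step there is a reaction energy that comes to -59.4 kcal/mol from start to end of the path.

B: How far have the bonds changed at the transition state?

A: GFN2-xTB gave both the charges and the Wiberg bond orders. The saddle point carries a bond order of 0.26 for C5-N1 in the transition structure and a bond order of 0.24 for C9-N7. Beside them stand a bond order of 2.50 for C5-C9, a bond order of 1.48 for N1-N8 and a bond order of 2.09 for N8-N7.

B: What do the new bonds measure in the product?

A: There the calculation gives C5-N1 measuring 1.35 Å at the path's end and C9-N7 at 1.36 Å at the path's product end.

B: And at the transition state?

A: The computed structure shows C5-N1 of length 2.10 Å in the transition state. The guess of 2.10 Å for C5-N1 proved right to the printed digit.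

B: The bond at C9?

A: In the same structure we find a C9-N7 separation of 2.21 Å in the transition structure. The guess of 2.27 Å for C9-N7 turned out 0.06 Å too long.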